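`C[C@@:5]12CC[C@@H:7]([CH:8]=[N:3]1)[N:1]=[N:9]2>>C[C:5]1=[N:3][CH:8]=[CH:7]CC1.[N:1]#[N:9]`

`CS[C@H]1C[C@H:7]2[CH:8]=[N:3][C@:5]1(C)[N:9]=[N:1]2>>CS[C@H]1C[CH:7]=[CH:8][N:3]=[C:5]1C.[N:1]#[N:9]`

The pair shown is made of two reactions of a single class: each time, from left to right as drawn, a retro-Diels-Alder loss of dinitrogen from the bridged adduct of an azine and an alkene or allene.

The single change between the two structures is one group: on the ring carbon bonded to C5, the hydrogen member carries a hydrogen where the methylthio member carries a methylthio group. On the left-hand side of each reaction stands one bicyclic molecule, in which the bridgehead atoms C5 and C7 are joined by three bridges of two atoms each: N9 and N1, N3 and C8, and two saturated ring carbons. On the right-hand side stand two molecules, dinitrogen and a six-membered ring that holds N3. The same bonds change in both members. C5-N9 and N1-C7 are gone on the right-hand side, which leaves N1 and N9 bonded only to each other. C5-N3 and C7-C8, single on the left-hand side, are double bonds on the right-hand side. N9-N1 is double on the left-hand side and triple on the right-hand side. C8-N3 drops to a single bond. On each side the methylthio group stands on that same ring carbon, next to C5, an atom whose bonds change.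

Two reaction energies within 1.0 kcal/mol of each other are too close to call; otherwise the more negative one is named as the lower; the level B3LYP-D3(BJ)/def2-SVP and electronic energy are common to the four reaction energies; the four numbers rest on the structures optimised in the gas phase; right-hand side less left-hand side, taken between the separate, relaxed molecules of the two sides: that is either member's reaction energy.

In the gas phase, -31.6 kcal/mol is computed as the reaction energy of the hydrogen member, -33.7 kcal/mol as that of the methylthio member; the difference comes to 2.1 kcal/mol, and the lower value belongs to the methylthio member.

The hydrogen member's reaction energy in a conductor-like polarizable continuum model of acetonitrile amounts to -29.0 kcal/mol, the methylthio member's to -31.2 kcal/mol: a difference of 2.2 kcal/mol, and the methylthio member lies lower.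

The difference, the methylthio member's reaction energy less the hydrogen member's, is itself a reaction energy: that of a formal exchange, the methylthio member's reaction run forwards and the hydrogen member's run backwards.

From the gas phase to the conductor-like model of acetonitrile, +2.6 kcal/mol is the shift of the hydrogen member's reaction energy and +2.5 kcal/mol that of the methylthio member's; the difference between the two changes by 0.1 kcal/mol, from -2.1 kcal/mol to -2.2 kcal/mol.

Within the class (416 counted pairs from 385 reactions), the median sizes are 2.4 kcal/mol for the shift of a reaction energy and 0.3 kcal/mol for the change of a difference; in eight pairs out of ten the change stays at 0.7 kcal/mol or less; ranking is possible in the gas phase for 191 pairs: in the conductor-like model of acetonitrile the ranking comes out the same in 157, opposite in none, too close to call in 34; this pair was itself counted for the class.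

Given a further pair from this class, the difference in the conductor-like model of acetonitrile can be put equal to the one in the gas phase, a rule that is off by 0.7 kcal/mol or less eight times out of ten; in 157 of the 191 ranked pairs the lower member stays the same; one reaction energy alone shifts by 2.4 kcal/mol in the median, at least double the 0.3 kcal/mol of a difference; what is measured is the change of medium, not the error of the continuum model.

Carried over unchanged, this pair's difference would be off by 0.1 kcal/mol, within the 0.7 kcal/mol allowed; and the methylthio member keeps the lower reaction energy from the gas phase to the conductor-like model of acetonitrile.

How often such an estimate holds was counted on some computed cases of the class; for further cases it may hold less often.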